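The forecaster thought of a ring of six atoms as soon as it saw `C[C:5](=[CH2:9])[O:7][CH2:6][C:1]#[C:2]c1ccc(C#N)cc1>>C[C:5]([CH2:9][C:2](c1ccc(C#N)cc1)=[C:1]=[CH2:6])=[O:7]`. As drawn, from left to right, this step is a propargyl Claisen-type [3,3]-sigmatropic rearrangement to an allene.

Walk along the left side with me. O7 is bonded to C5 and to C6. C5 carries a methyl group and a double bond to the methylene end C9. C6 is joined to C1, and C1 is triple-bonded to C2, which carries a benzene ring with a cyano group. Now the right side. One bond forms, C9-C2, and one breaks, O7-C6. C5-O7 rises to a double bond, C9-C5 drops to a single bond, C6-C1 rises to a double bond, and C1-C2 goes from triple to double, so C2, C1 and C6 make an allene.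

How high should the climb be? The forecaster reasoned that the new carbonyl at C5 would make the step strongly exothermic and keep the barrier in check. It reasoned that the methyl group on C5 would steady the partial positive character building at that carbon. The aryl ring on C2 was thought to give a further small help by taking up charge at C2. The forecaster expected a cost on the other side from turning the linear alkyne into an allene. From all this it guessed a single figure for the barrier.

And the geometry? The forecaster pictured a fairly synchronous arrangement with C9-C2 still long and O7-C6 clearly stretched. The forecaster concluded that the transition state would be central because neither bond change would dominate.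

Now to the calculation. Here the level is ωB97X-D/def2-TZVP//B3LYP-D3(BJ)/def2-SVP in the gas phase, energies are told in electronic energy and a barrier is measured from the minimum at the reactant end of the path, save where something else is named. Is there an intermediate on the way from left to right? The path runs in one stage. Over the whole step, the calculation arrives at a reaction energy that comes to -25.4 kcal/mol between the minima at the two ends of the path, in electronic energy at ωB97X-D/def2-TZVP//B3LYP-D3(BJ)/def2-SVP in the gas phase.

What about the surroundings of the molecule? The barrier, counted from the reactant at its lowest located minimum, moves by 0.2 kcal/mol on the way from the gas phase into the SMD (solvation model based on density) continuum model of acetonitrile, at B3LYP-D3(BJ)/def2-SVP, in electronic energy: the two values count as about the same. The barrier, counted from the reactant at its lowest located minimum, moves by 0.0 kcal/mol on the way from the gas phase into the SMD (solvation model based on density) continuum model of toluene, at B3LYP-D3(BJ)/def2-SVP, in electronic energy: the two values count as about the same.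

And the height itself, from one functional to the next? On the geometries optimised at B3LYP-D3(BJ)/def2-SVP, the saddle point's and those of the minima on both sides, the barrier in electronic energy above the minimum at the reactant end of the path in the gas phase comes to 25.5 kcal/mol at B3LYP-D3(BJ)/def2-SVP, 26.3 kcal/mol at B3LYP/6-31G(d), 23.1 kcal/mol at B3LYP-D3(BJ)/6-31G(d), 31.2 kcal/mol at M06-2X/def2-TZVP and 30.3 kcal/mol at ωB97X-D/def2-TZVP. The blind forecast of 30.0 kcal/mol for the barrier in electronic energy above the minimum at the reactant end of the path at ωB97X-D/def2-TZVP//B3LYP-D3(BJ)/def2-SVP in the gas phase came out 0.3 kcal/mol too low, which counts as a hit.

Turn to the saddle point. For the new carbon-carbon bond you have C9-C2 measuring 1.52 Å at the product end of the path and C9-C2 measuring 2.14 Å at the transition state. The forecast of 2.20 Å for C9-C2 came out 0.06 Å too long, which counts as a hit. For the carbon-oxygen bond that breaks you have O7-C6 measuring 1.42 Å at the reactant end of the path and O7-C6 measuring 1.74 Å at the transition state. The forecast of 1.95 Å for O7-C6 came out 0.21 Å too long.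

What motion carries the molecule across? The saddle point has a single imaginary frequency of 523i cm-1. Of the stretching of the two forming and breaking bonds in the imaginary mode, C9-C2 makes up 43%. Of the stretching of the two forming and breaking bonds in the imaginary mode, O7-C6 makes up 57%.

One convention for the rest of the case: by bond order is meant the Wiberg bond order in the IAO basis, by charge the IAO charge, at B3LYP-D3(BJ)/def2-SVP. The two bonds that form and break show a bond order of 0.38 for C9-C2 at the transition state and a bond order of 0.56 for O7-C6. Around C5 you find a bond order of 1.31 for C5-O7 and a bond order of 1.46 for C9-C5. At C1 you find a bond order of 1.35 for C6-C1 and a bond order of 2.28 for C1-C2.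

Where do the atoms of the breaking bond stand in charge? O7 goes from a charge of -0.34 e on O7 at the reactant end of the path to a charge of -0.39 e on O7 at the transition state. C6 goes from a charge of -0.05 e on C6 at the reactant end of the path to a charge of -0.11 e on C6 at the transition state.

So how far has each bond come? C9-C2 has made 39% of its change in bond order. O7-C6 has made 41% of its change in bond order. At the transition state, O7-C6 and C9-C2 are about equally far along. On average the two forming and breaking bonds stand at 40% of their change in bond order at the transition state. The blind forecast that the transition state would be central does not hold: this is an early transition state.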